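The question is what an ethoxycarbonyl group in place of a difluoromethyl group does to the barrier for loss of carbon monoxide from a five-membered ring.

The ring of `FC(F)[C:4]1=[CH:3][C:5](=[O:1])[C:9](=[O:8])[O:2]1` carries the difluoromethyl group on C4, and the ring of `CCOC(=O)[C:4]1=[CH:3][C:5](=O)[C:9](=[O:8])[O:2]1` carries the ethoxycarbonyl group on the same atom. C4 is bonded to the ring oxygen O2 and to C3. For the difluoromethyl member the reaction is drawn as `FC(F)[C:4]1=[CH:3][C:5](=[O:1])[C:9](=[O:8])[O:2]1>>FC(F)[C:4]([CH:3]=[C:5]=[O:1])=[O:2].[C-:9]#[O+:8]`, and the ethoxycarbonyl member breaks the same ring bonds. The varied group sits on C4, an atom that neither forms nor breaks a bond: O2-C4 rises to a double bond and C3-C4 drops to a single bond. C5-C3 rises to a double bond, C9-O8 rises to a triple bond, and O2-C9 and C9-C5 break, which frees C9 with O8 as carbon monoxide.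

The forecaster reasoned that the ester group would be conjugated with the C3-C4 double bond and, mistakenly, that it would draw on the donation from O2, which in fact runs through that bond to C3 and the C5 carbonyl, not to an ester on C4. It reasoned that the supposed push-pull arrangement of O2 and the ester would stabilize the reactant. The forecaster expected the ester beside the forming ketone to offer no comparable stabilization. The ethoxycarbonyl group should therefore lower the reactant more than the transition state and raise the barrier. The forecaster assumed that the difluoromethyl group would offer no such conjugation, and it thought that its inductive pull would mildly assist the shift of electron density toward C4 and O2. The forecaster concluded that the difluoromethyl member would have the lower barrier, and it guessed a figure for the gap.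

The level is ωB97M-V/def2-TZVP//B3LYP-D3(BJ)/def2-SVP in the gas phase and the energies are given in electronic energy, unless something else is named; a barrier is counted from the reactant at its lowest located minimum. The blind forecast that the difluoromethyl member would have the lower barrier holds: the barrier in electronic energy above the reactant at its lowest located minimum at ωB97M-V/def2-TZVP//B3LYP-D3(BJ)/def2-SVP in the gas phase for the ethoxycarbonyl member, 25.7 kcal/mol, is higher than that for the difluoromethyl member, 24.6 kcal/mol. For the size of the gap, the blind forecast of 2.0 kcal/mol for the gap by which the difluoromethyl member would lie below the other, both barriers taken in electronic energy above the reactant at its lowest located minimum at ωB97M-V/def2-TZVP//B3LYP-D3(BJ)/def2-SVP in the gas phase, came out 0.9 kcal/mol too large, which counts as a hit. As one difference between the two members, the barrier in electronic energy above the reactant at its lowest located minimum at ωB97M-V/def2-TZVP//B3LYP-D3(BJ)/def2-SVP in the gas phase of the ethoxycarbonyl member lies 1.1 kcal/mol above that of the difluoromethyl member.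

Now the transition states: the bond orders are of Wiberg's kind, in the IAO basis and the charges are IAO charges, at B3LYP-D3(BJ)/def2-SVP. The bonds to ask about are O2-C9, which starts at the atom next to C4, and then C9-C5. At the transition state of the difluoromethyl member, O2-C9 is further along than C9-C5. At the transition state of the ethoxycarbonyl member, C9-C5 is less advanced than O2-C9. Setting the two members side by side, the two members are about the same in the share of its change in bond order that O2-C9 has made, the share of its change in bond order that C9-C5 has made, the charge on O2, the charge on C9 and the charge on C5, all at the transition state. As for the place of the saddle point on the path, the transition state is late in both members.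

The step ends in the separated ketene and carbon monoxide, and the reaction energy in electronic energy between the separate, relaxed molecules of the two sides at ωB97M-V/def2-TZVP//B3LYP-D3(BJ)/def2-SVP in the gas phase for the ethoxycarbonyl member, 8.8 kcal/mol, is lower than that for the difluoromethyl member, 9.9 kcal/mol. Finally, the barrier in electronic energy above the reactant at its lowest located minimum at B3LYP-D3(BJ)/def2-SVP in the gas phase for the difluoromethyl member, 23.9 kcal/mol, is lower than that for the ethoxycarbonyl member, 25.0 kcal/mol.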